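Which of the two ring closures open to `CCC#[N+][N-]C` and `C=C(C)S(C)(=O)=O` has the lower barrier, and what sets their transition states apart?

Both paths start from the same two molecules, here with their reacting atoms labelled: `CC[C:1]#[N+:7][N-:9]C` and `CS(=O)(=O)[C:3](C)=[CH2:4]`. In the three-atom chain, C1 carries the ethyl group and is triply bonded to N7. N7 bears the formal positive charge and is joined to N9, which carries the methyl group and the formal negative charge. In the alkene, C3 carries a methyl group and the methylsulfonyl group and is double-bonded to the methylene carbon C4.

The chain ends C1 and N9 each have to bond to one alkene carbon, and there are two ways to pair them. The substituted carbon at carbon path joins C1 to C3 and N9 to C4: `CC[C:1]#[N+:7][N-:9]C.CS(=O)(=O)[C:3](C)=[CH2:4]>>CC[C:1]1=[N:7][N:9](C)[CH2:4][C@@:3]1(C)S(C)(=O)=O`. The substituted carbon at nitrogen path joins C1 to C4 and N9 to C3: `CC[C:1]#[N+:7][N-:9]C.CS(=O)(=O)[C:3](C)=[CH2:4]>>CC[C:1]1=[N:7][N:9](C)[C@@:3](C)(S(C)(=O)=O)[CH2:4]1`. Each way, two bonds form, C3-C4 drops to a single bond, and a five-membered ring closes in which C1 is double-bonded to N7. The formal charges of the chain are gone from both products. The two rings differ in their connections: in one, C3 with its sulfonyl group is bonded to C1 and C4 to N9; in the other, C3 is bonded to N9 and C4 to C1.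

Three questions are open. How far has each new bond come at its transition state? How high is each barrier? How do the two products compare in energy?

At both saddle points the reacting atoms form a ring of five atoms. Take the path that joins C1 to C3. The optimised structure has C1-C3 at 2.40 Å and N9-C4 at 2.28 Å at the transition state of the substituted carbon at carbon path. Progress along the path is read from bond orders: the bond orders are of Wiberg's kind, in the IAO basis, at B3LYP-D3(BJ)/def2-SVP. Here, C1-C3 has covered 20% of the way to its product bond order at the transition state of the substituted carbon at carbon path, and N9-C4 has covered 24% of the way to its product bond order.

Now the path that joins N9 to C3. Its saddle point shows C1-C4 at 2.26 Å and N9-C3 at 2.56 Å at the transition state of the substituted carbon at nitrogen path. In the calculation, C1-C4 has covered 25% of the way to its product bond order, and N9-C3 has covered 15% of the way to its product bond order.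

The energies come next, and the level is ωB97M-V/def2-TZVP//B3LYP-D3(BJ)/def2-SVP in the gas phase, the energies are given in electronic energy and a barrier is counted from the separated molecules, unless something else is named. For the two barriers, going from the substituted carbon at nitrogen path to the substituted carbon at carbon path lowers the barrier in electronic energy above the separated molecules at ωB97M-V/def2-TZVP//B3LYP-D3(BJ)/def2-SVP in the gas phase by 1.6 kcal/mol, from -1.1 kcal/mol to -2.7 kcal/mol. With these numbers in place, the substituted carbon at carbon path is favoured over the substituted carbon at nitrogen path, of the paths computed.

What sets the two saddle points apart? Their place along the path is one point to settle: the transition state is early in both paths. How do the two new bonds stand to each other on the path that joins C1 to C3? N9-C4 and C1-C3 are about equally far along at the transition state of the substituted carbon at carbon path.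

Then the two five-membered rings as products: the reaction energy in electronic energy between the separate, relaxed molecules of the two sides at ωB97M-V/def2-TZVP//B3LYP-D3(BJ)/def2-SVP in the gas phase on the substituted carbon at carbon path, -74.0 kcal/mol, is lower than that on the substituted carbon at nitrogen path, -72.6 kcal/mol.

A final look goes to the level used for the geometries: the barrier in electronic energy above the separated molecules at B3LYP-D3(BJ)/def2-SVP in the gas phase on the substituted carbon at nitrogen path, -7.6 kcal/mol, is higher than that on the substituted carbon at carbon path, -8.9 kcal/mol.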